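Made and broken in `O=[N+]([O-])c1cc[c:1](-[c:8]2[n:4][o:5][c:2](=O)[o:6]2)s1>>O=[C:2]=[O:5].O=[N+]([O-])c1cc[c:1]([N:4]=[C:8]=[O:6])s1`: C1-N4 is the new bond, and C1-C8, N4-O5 and C2-O6 are lost. As drawn, from left to right, this step is a loss of carbon dioxide from a dioxazolone to an isocyanate (the Lossen type). Left side, one molecule: a five-membered ring that runs C8, N4, O5, C2, O6 and back to C8. C2 carries a carbonyl oxygen outside the ring. C8 carries a thiophene, joined through C1. Note for later: C1 is the thiophene carbon next to sulfur, and the other carbon next to sulfur bears the nitro group. None of C1, C8, C2 or N4 has a hydrogen on it. Right side, two molecules. One is carbon dioxide, C2 flanked by O5 and the old carbonyl oxygen. The other is the nitrothiophene isocyanate, a chain from C1 through N4 and C8 out to O6. C1 passes from C8 to N4, and the thiophene ends up on nitrogen. O5 parts from N4, and O5-C2 rises to a double bond. O6 parts from C2, and C8-O6 rises to a double bond. Both levels are run on one set of geometries, from B3LYP-D3(BJ)/def2-SVP; the energies are electronic, in the gas phase; reaction energies are differences between the separate, relaxed molecules of the two sides. This step's reaction energy is -42.6 kcal/mol at B3LYP-D3(BJ)/def2-SVP and -38.7 kcal/mol at ωB97M-V/def2-TZVP; the shift is +3.9 kcal/mol. Within the class, over 256 counted steps, shifts run from +2.8 kcal/mol to +3.5 kcal/mol in eight cases of ten, with a median of +3.1 kcal/mol; this step, one of those counted, lies over that span. On a further step of the class, the reaction energy at ωB97M-V/def2-TZVP is estimated as the one at B3LYP-D3(BJ)/def2-SVP plus 3.1 kcal/mol, give or take 0.4 kcal/mol, that span's farthest reach from its median; such a margin covers the move from one level to the other and says nothing of the error left at the second. On this step: -42.6 kcal/mol plus 3.1 kcal/mol gives -39.5 kcal/mol; the value computed at ωB97M-V/def2-TZVP is -38.7 kcal/mol; the difference, 0.8 kcal/mol, is outside the margin.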